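In `COC(OC)/[CH:4]=[S+:8]/[O-:5].C[C:9]#[C:6]Br>>COC(OC)[C@@H:4]1[S:8][O:5][C:9](C)=[C:6]1Br` two bonds have to be made, C4-C6 and O5-C9, and no bond is drawn as broken. C4-S8 drops to a single bond, and C6-C9 drops from a triple to a double bond. On the left stand the two partners. `COC(/[CH:4]=[S+:8]/[O-:5])OC` contains a chain of three atoms, C4, S8 and O5, in which C4 is double-bonded to S8 and S8 is single-bonded to O5. S8 bears a formal positive charge and O5 a formal negative charge. C4 carries one hydrogen and the dimethoxymethyl group. `C[C:9]#[C:6]Br` contributes the two alkyne carbons: C6 carries the bromine atom and C9 the methyl group. The two ends of the chain, C4 and O5, are the atoms that take up new neighbours, while S8 stays between them. The pairing as drawn joins C4 to the bromine-bearing C6 and O5 to the methyl-bearing C9. The product `COC(OC)[C@@H:4]1[S:8][O:5][C:9](C)=[C:6]1Br` contains a ring of five atoms, running C4, S8, O5, C9, C6 and back to C4. It holds no formal charges. Its one ring double bond joins C6 and C9. C4 is a stereocentre as drawn, with hydrogen, the dimethoxymethyl group, S8 and C6 as its four substituents. S8 has two ring neighbours, C4 and O5, each joined by a single bond. All of these changes belong to one step with one saddle point, at which the reacting atoms form a ring of five atoms.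

Each number in a solvent rests on single points at the gas-phase geometries, in electronic energy at B3LYP-D3(BJ)/def2-SVP, and is set against the gas phase; the barrier is counted from the complex of the two partners; up to 0.5 kcal/mol counts as about the same. The calculation gives this step a barrier of 17.4 kcal/mol in the gas phase. With the conductor-like model, acetonitrile raises the barrier by 1.4 kcal/mol; toluene raises it by 0.8 kcal/mol. The bromine atom stays on C6 and the methyl group stays on C9 from `C[C:9]#[C:6]Br` to `COC(OC)[C@@H:4]1[S:8][O:5][C:9](C)=[C:6]1Br`. With SMD, acetonitrile raises the barrier by 0.6 kcal/mol; toluene raises it by 0.1 kcal/mol: the second counts as about the same as in the gas phase. The two continuum models part most for acetonitrile: SMD gives a barrier 0.8 kcal/mol lower than the conductor-like model. Charges are IAO charges. The labelled atoms are C4, S8 and O5 of `COC(/[CH:4]=[S+:8]/[O-:5])OC` and C6 and C9 of `C[C:9]#[C:6]Br`; at them C4-C6 and O5-C9 form, C4-S8 drops to a single bond and C6-C9 drops to a double bond. The labelled atoms bear 0.28 e less charge, whatever its sign, at the transition state than at the reactant end of the path. Take 100 steps computed alike whose labelled atoms bear over 0.10 e less charge, signs aside, at the transition state: acetonitrile in the conductor-like model lowers the barrier in 31 of them, leaves it about the same in 35 and raises it in 34; this step is among the 34 with the higher barrier; in SMD acetonitrile raises this step's barrier. This step's gas-phase barrier is better taken from ωB97M-V/def2-TZVP, which on the same geometries gives 24.7 kcal/mol.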